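Student: How far along its path does the saddle point of this step lie, and where does that place it among steps of its kind?

Tutor: Start at the reactant end of the path, before any bond has started to change, with the reaction as drawn: `CC(C)(C)[C@H:2]([CH:3]=[CH2:8])[O:7][C:4](C(Cl)(Cl)Cl)=[NH:5]>>CC(C)(C)/[CH:2]=[CH:3]\[CH2:8][NH:5][C:4](C(Cl)(Cl)Cl)=[O:7]`. The step drawn here, read from left to right, is a [3,3]-sigmatropic rearrangement of an allylic imidate to an amide (the Overman type).

Take the reactant, `[CH2:8]=[CH:3][C@H:2]([O:7][C:4](=[NH:5])C(Cl)(Cl)Cl)C(C)(C)C`, atom by atom. C2 is a stereocentre. It carries one hydrogen, a tert-butyl group, the oxygen O7 and the alkene carbon C3. C3 carries one hydrogen and is joined by a double bond to C8, the methylene end of the molecule. O7 is bonded to C4, and C4 bears a trichloromethyl group and a double bond to N5, which holds one hydrogen. Read along the chain, the reacting atoms run N5, C4, O7, C2, C3, C8. The two ends of that chain, N5 and C8, share no bond in the reactant.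

Now the product, `CC(C)(C)/[CH:2]=[CH:3]\[CH2:8][NH:5][C:4](=[O:7])C(Cl)(Cl)Cl`. N5 stands between C8 and C4 and keeps its hydrogen. C4 keeps the trichloromethyl group and has a double bond to O7, and this is the amide group. The tert-butyl group stays on C2, which has a double bond to C3 and is no longer a stereocentre. That double bond is drawn cis, with the tert-butyl group and C8 on the same side.

Laying the two structures side by side gives the changes. N5-C8 forms as the one new bond, and O7-C2 breaks. C4-O7 rises to a double bond, and N5-C4 drops to a single bond. C2-C3 rises to a double bond, and C3-C8 drops to a single bond. The reacting atoms therefore bear a tert-butyl group on C2, a trichloromethyl group on C4 and a hydrogen on N5, while C3 has one hydrogen and C8 has two. At the saddle point these reacting atoms form a ring of six atoms, in a chair shape. How far have N5-C8 and O7-C2 come at that saddle point?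

Counted from the minimum at the reactant end of the path, the energies are electronic, at B3LYP-D3(BJ)/def2-SVP in the gas phase; how far a bond has come is measured by the share made of its change in Wiberg bond order from end to end of the path. 36.8 kcal/mol is the barrier, -12.6 kcal/mol the reaction energy. At the saddle point N5-C8 measures 2.24 Å (bond order 0.27) and O7-C2 measures 2.03 Å (bond order 0.34). At the saddle point the two forming and breaking bonds have come 45% of their way on the mean; its class, 90 steps computed alike, has a median of 45%, with eight of ten from 43% to 48%: this step lies inside that span. Halved at the median of their reaction energies, -19.1 kcal/mol, these steps show a median of 45% at the saddle points of the more downhill half and of 46% in the other half: in this class the two halves do not part clearly; this step is of the less downhill half. The 87 classes computed alike, cut in three by their median reaction energies: in the most downhill third (-107.9 kcal/mol to -31.5 kcal/mol) the classes' saddle points lie at a median of 27%, in the middle third at 39%, in the third at the uphill end (-9.5 kcal/mol to +39.7 kcal/mol) at 51%; this step's class, at -19.1 kcal/mol, is of the middle third; for related steps textbooks know this direction, the more downhill the earlier the saddle point, as the Hammond postulate. In 0 of every 100 steps of this step's class the bond that stands in N5-C8's place is further along at the saddle point than the one in O7-C2's, in 92 the other way round; in 8 the two are level or no call can be made; in this step O7-C2 is the further along.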